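Which bonds have to be made and which have to be broken? Read them off by their atom labels in the reaction as drawn: `C[C:7]1=[C:6](c2ccncc2)[CH2:8][N:4]=[N:3][CH2:2]1>>C[C:7]([C:6](c1ccncc1)=[CH2:8])=[CH2:2].[N:4]#[N:3]`. As drawn, from left to right, this step is a retro-Diels-Alder loss of dinitrogen from a 3,6-dihydropyridazine to a diene.

What is the reactant? It is a six-membered ring, and you walk round it as C7, C6, C8, N4, N3, C2 and back to C7. Two of its ring bonds are drawn double: C6-C7 between two carbons and N3-N4 between the two nitrogens.

What sits on these atoms? C7 bears a methyl group. C6 bears a pyridine ring, attached through the ring carbon para to the pyridine nitrogen. C8 and C2 are methylene carbons, each with two hydrogens, and each is joined to a ring nitrogen: C8 to N4, C2 to N3. The two nitrogens carry no substituent and no hydrogen, and no atom in the molecule has a formal charge.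

Now the changes. Which bonds are lost? Two bonds break, C8-N4 and C2-N3, and these are the two carbon-nitrogen bonds of the ring. Which bonds are made? Between atoms that start apart, none: every other change is a change of order between atoms already bonded. C8-C6 rises to a double bond, and C8 is now a methylene end on the carbon that bears the pyridine ring. C7-C2 rises to a double bond, and C2 is now a methylene end on the carbon that bears the methyl group. C6-C7 drops to a single bond, and it links the two new double bonds of the open-chain diene `C=C(C)C(=C)c1ccncc1`. N3-N4 rises to a triple bond, in the free molecule `N#N`.

Both barriers count from the reactant at its lowest located minimum, at B3LYP-D3(BJ)/def2-SVP, with geometries and harmonic frequencies of that level, as an ideal gas at 298.15 K and 1 atm; in this class one molecule passes through the saddle point. Added here are the changes in zero-point energy and thermal enthalpy and the entropy term, which is minus the temperature times the change in entropy. This reaction's barrier: 11.5 kcal/mol in electronic energy, 9.6 kcal/mol in free energy; the correction is -1.9 kcal/mol. One molecule keeps its translation and nearly all its rotation: the entropy term alone comes to -0.2 kcal/mol. 337 reactions of the class are counted: their median correction is -1.9 kcal/mol, and four of five run from -2.3 kcal/mol to -1.3 kcal/mol; here it lies inside that range. For a further reaction of the class: its electronic barrier less 1.9 kcal/mol, margin 0.6 kcal/mol: enough in at least four of five counted reactions. 11.5 kcal/mol less 1.9 kcal/mol leaves 9.6 kcal/mol; computed: 9.6 kcal/mol; the gap, 0.0 kcal/mol, lies inside the margin.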